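`Br[C:1]([CH:8]=[CH2:7])=[CH2:3].CN(C)C(=O)C[CH:4]=[O:5]`

I start with what is drawn. Bromine sits on C1, an inner carbon of the diene. C1 is joined to the methylene end C3 and to C8, and C8 carries the other methylene end, C7. In the partner, the aldehyde carbon C4 carries a methylene that leads on to the dimethylamide group. The reaction is `Br[C:1]([CH:8]=[CH2:7])=[CH2:3].CN(C)C(=O)C[CH:4]=[O:5]>>CN(C)C(=O)C[C@@H:4]1[CH2:3][C:1](Br)=[CH:8][CH2:7][O:5]1`. The step drawn here, read from left to right, is a hetero-Diels-Alder reaction of a diene with a heterodienophile. I commit to the bonds. C3-C4 forms. C7-O5 forms. C1-C8 rises to a double bond. C3-C1 drops to a single bond, and so does C8-C7. C4-O5 drops to a single bond as well. The product ring holds six atoms, with bromine still on C1.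

How high should the climb be? The forecaster reasoned that the amide carbonyl could lend C4 only a little inductive pull. The forecaster judged the aldehyde a fairly ordinary partner. The forecaster expected a barrier close to that of an unactivated case of this kind.

Then I want the energy of the whole step. The forecaster reasoned that two pi bonds would be traded for two sigma bonds. The forecaster expected a smaller gain than in an all-carbon case because a strong carbonyl pi bond would be consumed. The step should be clearly downhill yet moderate.

Now I go to the calculation. The transition state is endo, and its reacting atoms form a ring of six atoms. I fix my terms: unless something else is named, an energy here is an electronic energy at ωB97M-V/def2-TZVP on geometries from B3LYP-D3(BJ)/def2-SVP in the gas phase and a barrier is counted from the separated molecules. The calculation gives a barrier that comes to 23.8 kcal/mol in electronic energy above the separated molecules at ωB97M-V/def2-TZVP//B3LYP-D3(BJ)/def2-SVP in the gas phase. The blind forecast of 28.0 kcal/mol for the barrier in electronic energy above the separated molecules at ωB97M-V/def2-TZVP//B3LYP-D3(BJ)/def2-SVP in the gas phase proved 4.2 kcal/mol too high.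

From where do I count? The complex of the two partners is a second zero. From that minimum I get a barrier that comes to 26.7 kcal/mol in electronic energy above the complex of the two partners at ωB97M-V/def2-TZVP//B3LYP-D3(BJ)/def2-SVP in the gas phase. Next I want the gap between the two zeros. Counted from the complex of the two partners the barrier in electronic energy at B3LYP-D3(BJ)/def2-SVP in the gas phase is 4.3 kcal/mol higher than counted from the separated molecules. The depth of the complex is no sharp number here: in a double-zeta basis close partners borrow each other's basis functions, and that lowers both the complex and the transition state by a few kcal/mol against the separated molecules.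

I turn to the method now, keeping the structures fixed. One set of structures, the saddle point and the minima on both sides as optimised at B3LYP-D3(BJ)/def2-SVP, gives a barrier in electronic energy above the separated molecules in the gas phase of 18.1 kcal/mol at B3LYP-D3(BJ)/def2-SVP, 17.4 kcal/mol at B3LYP-D3(BJ)/6-31G(d), 24.2 kcal/mol at M06-2X/def2-TZVP, 16.0 kcal/mol at PBE0-D3(BJ)/def2-SVP and 23.8 kcal/mol at ωB97M-V/def2-TZVP. I hold each one against the geometry's own level. First, with B3LYP-D3(BJ)/def2-SVP as the reference, B3LYP-D3(BJ)/6-31G(d)//B3LYP-D3(BJ)/def2-SVP moves the barrier, counted from the separated molecules, by no more than 0.7 kcal/mol, in electronic energy in the gas phase: the two values count as about the same. Next, with B3LYP-D3(BJ)/def2-SVP as the reference, M06-2X/def2-TZVP//B3LYP-D3(BJ)/def2-SVP gives a barrier, counted from the separated molecules, that is 6.1 kcal/mol higher, in electronic energy in the gas phase. Then, with B3LYP-D3(BJ)/def2-SVP as the reference, PBE0-D3(BJ)/def2-SVP//B3LYP-D3(BJ)/def2-SVP gives a barrier, counted from the separated molecules, that is 2.1 kcal/mol lower, in electronic energy in the gas phase.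

Last come the continuum media, one solvent at a time. The barrier, counted from the separated molecules, moves by 0.7 kcal/mol on the way from the gas phase into a conductor-like polarizable continuum model of acetonitrile, at B3LYP-D3(BJ)/def2-SVP, in electronic energy: the two values count as about the same; the barrier, counted from the separated molecules, moves by 0.4 kcal/mol on the way from the gas phase into the SMD (solvation model based on density) continuum model of acetonitrile, at B3LYP-D3(BJ)/def2-SVP, in electronic energy: the two values count as about the same. I go on to the second solvent. The barrier, counted from the separated molecules, moves by 0.4 kcal/mol on the way from the gas phase into a conductor-like polarizable continuum model of toluene, at B3LYP-D3(BJ)/def2-SVP, in electronic energy: the two values count as about the same; the barrier, counted from the separated molecules, moves by 0.4 kcal/mol on the way from the gas phase into the SMD (solvation model based on density) continuum model of toluene, at B3LYP-D3(BJ)/def2-SVP, in electronic energy: the two values count as about the same.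

Where does the step lead? The path shows a reaction energy of -22.4 kcal/mol in electronic energy between the minima at the two ends of the path at B3LYP-D3(BJ)/def2-SVP in the gas phase. It also shows a reaction energy of -24.0 kcal/mol in electronic energy between the minima at the two ends of the path at ωB97M-V/def2-TZVP//B3LYP-D3(BJ)/def2-SVP in the gas phase. The two sides have a reaction energy of -30.2 kcal/mol in electronic energy between the separate, relaxed molecules of the two sides at ωB97M-V/def2-TZVP//B3LYP-D3(BJ)/def2-SVP in the gas phase. The blind forecast of -24.0 kcal/mol for the reaction energy in electronic energy between the separate, relaxed molecules of the two sides at ωB97M-V/def2-TZVP//B3LYP-D3(BJ)/def2-SVP in the gas phase proved 6.2 kcal/mol too high.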